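In the alkene `C/[CH:7]=[CH:6]\C(F)(F)F` the trifluoromethyl group sits directly on C6 and a methyl group sits on C7. In the alkene `C/[CH:7]=[CH:6]\CC#N` the cyanomethyl group takes the place on C6, with its cyano group one methylene away from that carbon, and C7 again carries a methyl group. Both alkenes meet the six-membered cyclic nitrone `C1CC[CH:5]=[N+:1]([O-:2])C1`, whose C5 and O2 are the two ends of the dipole. The reaction as drawn for the trifluoromethyl member is `C1CC[CH:5]=[N+:1]([O-:2])C1.C/[CH:7]=[CH:6]\C(F)(F)F>>C[C@H:7]1[O:2][N:1]2CCCC[C@H:5]2[C@H:6]1C(F)(F)F`: C5-C6 and O2-C7 form, and a five-membered ring closes. The varied group stands on C6, an atom that gains a bond.

The forecaster reasoned that a nitrone should react faster with an alkene made electron-poor. A trifluoromethyl group directly on C6 was thought to pull electron density strongly by induction. The forecaster expected the cyano group to reach the double bond only weakly through the saturated carbon. It reasoned that the rigid trifluoromethyl group would give back part of this electronic advantage near the nitrone ring. The forecaster concluded that the trifluoromethyl member would have the lower barrier, and it guessed the size of the gap.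

Unless something else is named, barriers are counted from the separated molecules and given in electronic energy, in the gas phase, at ωB97M-V/def2-TZVP//B3LYP-D3(BJ)/def2-SVP. The members are compared by their endo transition states, and the exo ones are left out. The blind forecast that the trifluoromethyl member would have the lower barrier holds: the barrier in electronic energy above the separated molecules at ωB97M-V/def2-TZVP//B3LYP-D3(BJ)/def2-SVP in the gas phase for the trifluoromethyl member, 8.9 kcal/mol, is lower than that for the cyanomethyl member, 11.6 kcal/mol. The blind forecast of 2.0 kcal/mol for the gap by which the trifluoromethyl member would lie below the other, both barriers taken in electronic energy above the separated molecules at ωB97M-V/def2-TZVP//B3LYP-D3(BJ)/def2-SVP in the gas phase, came out 0.7 kcal/mol too small, which counts as a hit. From one member to the other, the barrier in electronic energy above the separated molecules at ωB97M-V/def2-TZVP//B3LYP-D3(BJ)/def2-SVP in the gas phase of the cyanomethyl member lies 2.7 kcal/mol above that of the trifluoromethyl member.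

The transition states can now be taken bond by bond. Bond orders are Wiberg bond orders in the IAO basis and charges are IAO charges, at B3LYP-D3(BJ)/def2-SVP. C5-C6 is the new bond at the carbon that carries the varied group, and O2 is the dipole end of the other new bond. The two members are about the same in the share of its change in bond order that C5-C6 has made and the charge on O2, all at the transition state. The other new bond is O2-C7, where the share of its change in bond order that O2-C7 has made at the transition state of the trifluoromethyl member, 49%, is larger than that at the transition state of the cyanomethyl member, 42%. O2-C7 and C5-C6 are about equally far along at the transition state of the cyanomethyl member. Along the path as a whole, the transition state is central in both members.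

The charges on the two alkene carbons come next. At C6, the charge on C6 at the transition state of the cyanomethyl member, -0.21 e, is more positive than that at the transition state of the trifluoromethyl member, -0.30 e. At C7, the charge on C7 at the transition state of the cyanomethyl member, -0.04 e, is more negative than that at the transition state of the trifluoromethyl member, -0.01 e. The transition states also have C5 with a charge of -0.02 e at the transition state of the trifluoromethyl member and C5 with a charge of -0.04 e at the transition state of the cyanomethyl member.

The step ends in `C[C@H:7]1[O:2][N:1]2CCCC[C@H:5]2[C@H:6]1C(F)(F)F` and `C[C@@H:7]1[O:2][N:1]2CCCC[C@@H:5]2[C@@H:6]1CC#N`, and the reaction energy in electronic energy between the separate, relaxed molecules of the two sides at ωB97M-V/def2-TZVP//B3LYP-D3(BJ)/def2-SVP in the gas phase for the trifluoromethyl member, -37.3 kcal/mol, and that for the cyanomethyl member, -37.5 kcal/mol, are about the same. For the method that supplied the geometries, the barrier in electronic energy above the separated molecules at B3LYP-D3(BJ)/def2-SVP in the gas phase for the cyanomethyl member, 5.2 kcal/mol, is higher than that for the trifluoromethyl member, 2.5 kcal/mol.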